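In `C[C:9]1=[CH:2][CH:4]=[C:10](c2ncco2)[CH2:6][S:3](=O)(=O)[CH2:1]1` the sulfonyl group is a ring member: its sulfur, S3, carries two oxygens and is bonded to two methylene carbons, C1 and C6, the reacting carbons. The neighbour of C1 is C9, a ring carbon bearing a methyl group. The neighbour of C6 is C10, a ring carbon bearing an oxazole ring, attached through the carbon that lies between the oxazole's nitrogen and oxygen. Each of these two substituted carbons is doubly bonded within the seven-membered ring, C9 to C2 and C10 to C4. C2 and C4 each bear one hydrogen and are joined to each other by a single bond. The step as drawn is `C[C:9]1=[CH:2][CH:4]=[C:10](c2ncco2)[CH2:6][S:3](=O)(=O)[CH2:1]1>>C[C:9](/[CH:2]=[CH:4]\[C:10](c1ncco1)=[CH2:6])=[CH2:1].O=[S:3]=O`. The step drawn here, read from left to right, is a cheletropic loss of sulfur dioxide from a 2,7-dihydrothiepine 1,1-dioxide to a hexa-1,3,5-triene whose middle double bond is cis along the chain. Two bonds break, C6-S3 and C1-S3, and S3 leaves with both its oxygens as `O=S=O`. The seven-membered ring is open in `[CH2:1]=[C:9](C)/[CH:2]=[CH:4]\[C:10](=[CH2:6])c1ncco1`, whose carbon chain runs from C1 through C9, C2, C4 and C10 to C6. C9-C1 and C6-C10 each rise to a double bond, and C1 and C6 are now methylene ends bearing two hydrogens each. C4-C2 rises to a double bond in the middle of the chain, while C2-C9 and C10-C4 each drop to a single bond. Both barriers are electronic energies in the gas phase, counted from the reactant at its lowest located minimum, on geometries from B3LYP-D3(BJ)/def2-SVP. 22.3 kcal/mol at B3LYP-D3(BJ)/def2-SVP, 38.5 kcal/mol at ωB97M-V/def2-TZVP: this step's barrier moves by +16.2 kcal/mol between the two. For that change the class's median is +16.9 kcal/mol over 137 steps computed alike; eight of ten lie between +16.2 kcal/mol and +17.3 kcal/mol; this step lies at the lower edge of that span. The class's median added to the barrier at B3LYP-D3(BJ)/def2-SVP estimates the barrier at ωB97M-V/def2-TZVP for a next step computed alike, 0.7 kcal/mol being the allowance: no fewer than eight of ten counted steps lay within the allowance. By themselves this step's two barriers differ by 16.2 kcal/mol; the class's median added gives a sum of 39.2 kcal/mol, 0.7 kcal/mol away: within the allowance. This step is one of the 137 steps counted.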